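The propanoyl member: `CCC(=O)[C:3]1=[C:9](OC)[CH2:1][O:8][C:5](=O)[CH2:7]1>>CCC(=O)[C:3]([C:9](OC)=[CH2:1])=[CH2:7].O=[C:5]=[O:8]`. The trimethylsiloxy member: `CO[C:9]1=[C:3](O[Si](C)(C)C)[CH2:7][C:5](=O)[O:8][CH2:1]1>>CO[C:9]([C:3](O[Si](C)(C)C)=[CH2:7])=[CH2:1].O=[C:5]=[O:8]`.

As drawn, from left to right, either reaction is a retro-hetero-Diels-Alder loss of carbon dioxide from a 3,6-dihydro-2-pyranone to a diene.

One group differs between the two structures, the one on C3: a propanoyl group in the propanoyl member, a trimethylsiloxy group in the trimethylsiloxy member. Each reactant is a six-membered ring of five carbons and one oxygen, with a cyclic ester inside it and one ring double bond. Going round the ring: C3 is double-bonded to C9, C9 carries a methoxy group and is joined to the methylene C1, C1 to the ring oxygen O8, O8 to the carbonyl carbon C5, C5 to the methylene C7, and C7 back to C3. In both reactions, C7-C5 breaks and C1-O8 breaks. C3-C9 drops to a single bond, C7-C3 rises to a double bond, C9-C1 rises to a double bond, and O8-C5 rises to a double bond. The varied group sits directly on C3, an atom in neither breaking bond but with both its ring bonds changing order, and next to C7, an end of C7-C5. C5 leaves with its two oxygens as carbon dioxide. The other product is an open-chain diene with C7 and C1 as its methylene ends.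

A gap is called only where it is larger than 1.0 kcal/mol; the level and the medium stay the same throughout: B3LYP-D3(BJ)/def2-SVP, in the gas phase; no structure is optimised anew for the other kind of energy: geometries and harmonic frequencies are those of B3LYP-D3(BJ)/def2-SVP; a barrier means, for both members, the height above the reactant at its lowest located minimum; the free energies are for 298.15 K, each molecule taken as an ideal gas at 1 atm. In electronic energy, the propanoyl member has a barrier of 45.7 kcal/mol and the trimethylsiloxy member one of 30.8 kcal/mol; the gap is 14.9 kcal/mol, and the lower barrier is the trimethylsiloxy member's. The barriers in free energy are 43.2 kcal/mol for the propanoyl member and 29.8 kcal/mol for the trimethylsiloxy member; the trimethylsiloxy member's is the lower by 13.4 kcal/mol. The barriers move by -2.5 kcal/mol for the propanoyl member and by -1.0 kcal/mol for the trimethylsiloxy member between electronic energy and free energy; the gap, the trimethylsiloxy member's barrier less the propanoyl member's, goes from -14.9 kcal/mol to -13.4 kcal/mol: a move of 1.5 kcal/mol. Over 387 counted pairs, made of 306 reactions of this class, a single barrier moves by a median of 2.1 kcal/mol, the gap of a pair by a median of 0.5 kcal/mol, signs left aside; eight of ten gaps stay within 1.1 kcal/mol; among the 267 pairs with a called gap in electronic energy the order is the same in free energy for 242, the other way round for 1 and too close to call for 24; this pair is among those counted. Where a further pair of the class comes in, take the gap in electronic energy as the estimate of the gap in free energy, usually to within 1.1 kcal/mol; against a gap's 0.5 kcal/mol, a barrier's own median move is 2.1 kcal/mol: twice as much or more; these numbers leave aside how near the harmonic treatment comes to the truth. With 1.5 kcal/mol, the move of this pair's gap lies beyond the allowance of 1.1 kcal/mol; the order of the two holds, with the trimethylsiloxy member the lower in electronic energy as in free energy.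

How often such an estimate holds was counted on some computed cases of the class; for further cases it may hold less often.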